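`C[Se@@:4]([CH2:6][C:7](Cl)=[CH2:3])=[O:8]`

Five atoms make the ring at the saddle point of this step, Se4, O8, C3, C7 and C6: `C[Se@@:4]([CH2:6][C:7](Cl)=[CH2:3])=[O:8]>>C[Se:4][O:8][CH2:3][C:7](Cl)=[CH2:6]`.

The step drawn here, read from left to right, is a [2,3]-sigmatropic rearrangement of an allylic sulfoxide or selenoxide (the Mislow-Evans type).

I read the two sides atom by atom. C6-Se4 breaks. C3-O8 forms. Se4-O8 drops to a single bond. C3-C7 drops to a single bond. C7-C6 rises to a double bond. The chlorine stays on C7, and the methyl group stays on Se4. That settles the bonds, and I move on.

The saddle point and the minima on both sides were optimised at B3LYP-D3(BJ)/def2-SVP. Every other level I take up is a single point on those geometries. My questions are plain. How high is the barrier at each level? What does going from the geometry's own level to each other level do to it? And what reaction energy comes with each?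

I need my terms fixed now. The setting, unless another is named: electronic energy, B3LYP-D3(BJ)/def2-SVP, the gas phase, with a barrier measured from the reactant at its lowest located minimum.

Shifts come now, one level at a time. I begin inside the same family of names. With B3LYP-D3(BJ)/def2-SVP as the reference, B3LYP/6-31G(d)//B3LYP-D3(BJ)/def2-SVP gives a barrier, counted from the reactant at its lowest located minimum, that is 1.1 kcal/mol lower, in electronic energy in the gas phase. Next comes a pair with one name and two basis sets. With B3LYP-D3(BJ)/def2-SVP as the reference, PBE0-D3(BJ)/def2-SVP//B3LYP-D3(BJ)/def2-SVP gives a barrier, counted from the reactant at its lowest located minimum, that is 2.6 kcal/mol higher, in electronic energy in the gas phase. I take its partner straight away. With B3LYP-D3(BJ)/def2-SVP as the reference, PBE0-D3(BJ)/def2-TZVP//B3LYP-D3(BJ)/def2-SVP gives a barrier, counted from the reactant at its lowest located minimum, that is 4.4 kcal/mol higher, in electronic energy in the gas phase. Two names remain, and I take them in turn. With B3LYP-D3(BJ)/def2-SVP as the reference, M06-2X/def2-TZVP//B3LYP-D3(BJ)/def2-SVP gives a barrier, counted from the reactant at its lowest located minimum, that is 7.1 kcal/mol higher, in electronic energy in the gas phase. One is left. With B3LYP-D3(BJ)/def2-SVP as the reference, ωB97X-D/def2-TZVP//B3LYP-D3(BJ)/def2-SVP gives a barrier, counted from the reactant at its lowest located minimum, that is 7.9 kcal/mol higher, in electronic energy in the gas phase.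

Now the barriers themselves, in the same order, with the reference on top. The geometry's own level gives a barrier of 11.6 kcal/mol in electronic energy above the reactant at its lowest located minimum at B3LYP-D3(BJ)/def2-SVP in the gas phase. The level of the first shift gives a barrier of 10.5 kcal/mol in electronic energy above the reactant at its lowest located minimum at B3LYP/6-31G(d)//B3LYP-D3(BJ)/def2-SVP in the gas phase. The pair opens with a barrier of 14.2 kcal/mol in electronic energy above the reactant at its lowest located minimum at PBE0-D3(BJ)/def2-SVP//B3LYP-D3(BJ)/def2-SVP in the gas phase. Its partner has a barrier of 16.0 kcal/mol in electronic energy above the reactant at its lowest located minimum at PBE0-D3(BJ)/def2-TZVP//B3LYP-D3(BJ)/def2-SVP in the gas phase. Then I write down a barrier of 18.7 kcal/mol in electronic energy above the reactant at its lowest located minimum at M06-2X/def2-TZVP//B3LYP-D3(BJ)/def2-SVP in the gas phase. The round closes with a barrier of 19.5 kcal/mol in electronic energy above the reactant at its lowest located minimum at ωB97X-D/def2-TZVP//B3LYP-D3(BJ)/def2-SVP in the gas phase.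

On to the far end of the path, where O8 stands between Se4 and C3. I keep the order. The reference level gives a reaction energy of -16.7 kcal/mol in electronic energy between the reactant and the product, each at its lowest located minimum at B3LYP-D3(BJ)/def2-SVP in the gas phase. The level of the first shift gives a reaction energy of -19.6 kcal/mol in electronic energy between the reactant and the product, each at its lowest located minimum at B3LYP/6-31G(d)//B3LYP-D3(BJ)/def2-SVP in the gas phase. The pair opens with a reaction energy of -16.4 kcal/mol in electronic energy between the reactant and the product, each at its lowest located minimum at PBE0-D3(BJ)/def2-SVP//B3LYP-D3(BJ)/def2-SVP in the gas phase. Its partner has a reaction energy of -10.2 kcal/mol in electronic energy between the reactant and the product, each at its lowest located minimum at PBE0-D3(BJ)/def2-TZVP//B3LYP-D3(BJ)/def2-SVP in the gas phase. Then I write down a reaction energy of -15.0 kcal/mol in electronic energy between the reactant and the product, each at its lowest located minimum at M06-2X/def2-TZVP//B3LYP-D3(BJ)/def2-SVP in the gas phase. The round closes with a reaction energy of -12.0 kcal/mol in electronic energy between the reactant and the product, each at its lowest located minimum at ωB97X-D/def2-TZVP//B3LYP-D3(BJ)/def2-SVP in the gas phase.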